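`c1cc([C+]([CH:4]=[CH2:9])[CH:3]=[CH2:6])co1>>c1cc(C2=[CH:3][CH2:6][CH2:9][CH+:4]2)co1`

`Br[C+]([CH:4]=[CH2:9])[CH:3]=[CH2:6]>>BrC1=[CH:3][CH2:6][CH2:9][CH+:4]1`

The two reactions drawn here belong to one class: read from left to right, each is a 4 pi electrocyclic ring closure of a pentadienyl cation.

One group separates the two structures: the 3-furyl member carries a 3-furyl group on the central carbon of the cation, and the bromo member carries a bromine atom on that same carbon. The rest of the drawing is common to both. Each reactant is a chain of five carbon atoms, C6, C3, the central carbon, C4 and C9, with a formal positive charge on the central carbon and a vinyl arm to either side of it: C3-C6 is one arm, C9-C4 the other. The two terminal methylene carbons, C6 and C9, join, and C9-C6 forms. No bond breaks in either reaction. C3-C6 drops to a single bond, and C9-C4 drops to a single bond. The changed group is bound to neither C6 nor C9; the carbon that bears it stands next to C3 and C4, two bonds from each end of the new bond. In the products as drawn, a double bond joins C3 to the carbon bearing the group, and the formal positive charge stands on C4. Each product is a cyclopentenyl cation, a five-membered ring of carbon atoms that keeps the 3-furyl group or the bromine atom as its substituent.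

No lower barrier is named where the two lie within 1.0 kcal/mol; for either member a barrier is the height above the reactant at its lowest located minimum; the energies at both levels rest on the geometries optimised at B3LYP-D3(BJ)/def2-SVP; electronic energy and the gas phase hold for every barrier here.

The 3-furyl member comes to a barrier of 16.1 kcal/mol at B3LYP-D3(BJ)/def2-SVP, the bromo member to one of 14.1 kcal/mol; the gap is 2.0 kcal/mol, and the lower barrier is the bromo member's.

For the 3-furyl member the barrier at B3LYP-D3(BJ)/def2-TZVP is 16.4 kcal/mol, for the bromo member it is 13.5 kcal/mol: the two lie 2.9 kcal/mol apart, and the bromo member has the lower barrier.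

With the change of level the 3-furyl member's barrier moves by +0.3 kcal/mol and the bromo member's by -0.6 kcal/mol; with its sign, as the bromo member's barrier less the 3-furyl member's, the gap reads -2.0 kcal/mol and then -2.9 kcal/mol: a move of 0.9 kcal/mol.

Among 44 counted pairs that 31 reactions of the class form, 0.3 kcal/mol is the median size of a barrier's move and 0.5 kcal/mol that of a gap's; eight of ten gaps move by 0.8 kcal/mol or less; among the 39 pairs with a called gap at B3LYP-D3(BJ)/def2-SVP the order is the same at B3LYP-D3(BJ)/def2-TZVP for 37, the other way round for none and too close to call for 2; this pair is one of those counted.

Turning to a further pair of the class, what the gap is at B3LYP-D3(BJ)/def2-SVP serves as the estimate at B3LYP-D3(BJ)/def2-TZVP, and 0.8 kcal/mol is what eight of ten keep within; against a gap's 0.5 kcal/mol, a barrier's own median move is 0.3 kcal/mol: no more; what is counted is how the change of level carries through a pair, not the error of either level.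

The gap of this pair moves by 0.9 kcal/mol, which lies beyond the 0.8 kcal/mol of eight in ten; the pair's order holds: the bromo member has the lower barrier at B3LYP-D3(BJ)/def2-SVP and at B3LYP-D3(BJ)/def2-TZVP.

How often such an estimate holds was counted on some computed cases of the class; for further cases it may hold less often.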